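What can be read off the drawing before any number is trusted? The reactant `C/[CH:9]=[C:7](/C)[C:2](=[O:6])[NH2:3]` is an unsaturated primary amide. C2 carries the oxygen O6 and the amino nitrogen N3, and it is bonded to C7. C7 carries a methyl group and is doubly bonded to C9. C9 carries a hydrogen and a second methyl group. In the product `C[CH:9]([C:7](C)=[C:2]=[O:6])[NH2:3]` the amino group sits on C9, and C2 is doubly bonded to both of its remaining neighbours.

Which bonds have to change for that? C9-N3 forms. N3-C2 breaks. C9-C7 drops to a single bond, and C7-C2 rises to a double bond. The reacting atoms N3, C2, C7 and C9 form a ring of four atoms at the transition state.

What would one say from the structures alone? The forecaster reasoned that a migration across a ring of four atoms should demand a great deal of energy. It reasoned that the delocalisation of the amide and the conjugation of the alkene with the carbonyl group would both be given up, and that the product should lie high in energy. A very high barrier was therefore expected. The forecaster argued that a product lying above the reactant should give a transition state close to the product, and it expected a late one. The forecaster thought that the amide bond to nitrogen would have to loosen before nitrogen could reach the other carbon, so it expected the breaking to come before the forming. The forecaster pictured a single transition state with no intermediate, so it expected the path to run without a pause.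

To test any of this, two conventions have to be fixed. On the energies, energies are given in electronic energy at B3LYP-D3(BJ)/def2-SVP in the gas phase, unless something else is named, and a barrier is counted from the minimum at the reactant end of the path. On the bonds, bond orders are Wiberg bond orders in the IAO basis and charges are IAO charges.

Where do nitrogen and its two carbon partners stand at the start of the stretch? The calculation finds that 2% into the stretch of the path in which the bonds change, the electronic energy at B3LYP-D3(BJ)/def2-SVP in the gas phase stands at 23.8 kcal/mol above the minimum at the reactant end of the path; C9-N3 is 2.53 Å long (bond order 0.04), N3-C2 is 1.41 Å long (1.10).

How high is the summit? The calculation gives a barrier of 60.8 kcal/mol in electronic energy above the minimum at the reactant end of the path at B3LYP-D3(BJ)/def2-SVP in the gas phase. A second level on the same geometry gives a barrier of 62.4 kcal/mol in electronic energy above the minimum at the reactant end of the path at ωB97M-V/def2-TZVP//B3LYP-D3(BJ)/def2-SVP in the gas phase. On the height, the blind forecast of 55.0 kcal/mol for the barrier in electronic energy above the minimum at the reactant end of the path at B3LYP-D3(BJ)/def2-SVP in the gas phase came out 5.8 kcal/mol too low.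

Where on the path does that summit lie? By the calculation, the transition state comes at 39% of the stretch of the path in which the bonds change. On its position, the blind forecast that the transition state would be late does not hold: judged by how far the bond changes have come, the transition state is central.

What does nitrogen hold on to just past the summit? Both of its contacts to carbon are worth a look at the next point. There the calculation finds that 49% into the stretch of the path in which the bonds change, the electronic energy at B3LYP-D3(BJ)/def2-SVP in the gas phase stands at 54.6 kcal/mol above the minimum at the reactant end of the path; C9-N3 is 1.77 Å long (bond order 0.77), N3-C2 is 1.59 Å long (0.73).

Does one of the two bonds to nitrogen change before the other? On the sequence, the blind forecast that N3-C2 would change before C9-N3 along the path has the numbers leaning against it: they put C9-N3 ahead, though not by enough on every measure for a firm call.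

And does the path pause anywhere between its two ends? On its shape, the forecast that the path would run in one stage holds: the path runs in one stage.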